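Question: for the step `CS(=O)(=O)[C:5]([CH:6]=[CH2:3])=[CH2:4].C1COC([CH:7]=[O:1])O1>>CS(=O)(=O)[C:5]1=[CH:6][CH2:3][O:1][C@H:7](C2OCCO2)[CH2:4]1`, how high is the barrier, how long are the forming bonds at the transition state, and how far has the step come there?

The forecaster could see the structures, the level, the medium and what was asked, and it could see no number of the calculation. The step drawn here, read from left to right, is a hetero-Diels-Alder reaction of a diene with a heterodienophile. In the drawn structures, partner A is `[CH2:3]=[CH:6][C:5](=[CH2:4])S(C)(=O)=O`, which bears C3, C4, C5 and C6, and partner B is `[O:1]=[CH:7]C1OCCO1`, which bears O1 and C7. C5 carries the methylsulfonyl group and is bonded to C4 and C6, and C3 and C4 are the two methylene ends of partner A. In partner B, C7 is the aldehyde carbon, with O1 double-bonded to it and a five-membered ring with two oxygens attached on its other side. The product is a six-membered ring of C3, C4, C5, C6, C7 and O1, and it closes through C4-C7 and C3-O1, the two bonds that form. C5-C6 rises to a double bond, while C4-C5, C6-C3 and C7-O1 each drop to a single bond.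

The forecaster reasoned that the sulfonyl group on C5 should make partner A a poor donor. It argued that partner B should be an acceptor too and that its acetal substituent should withdraw further. The forecaster mistakenly concluded that two acceptors would have a small frontier-orbital gap to bridge, whereas such a mismatched pair has a large one. It reasoned that a thermal reaction of an aldehyde with such a diene should need forcing conditions, and it guessed a figure for the barrier from that. The forecaster thought that C7 should be the electrophilic site of the pair. It reasoned that charge developing at C4 should be stabilised by the neighbouring sulfonyl-bearing carbon, which is probably mistaken, since donating to C7 would leave the diene with positive charge that a sulfonyl group destabilises. It assumed that the small electronegative oxygen would approach C3 only loosely at the saddle point. The forecaster expected C4-C7 to be further along than C3-O1, and it guessed a distance for each bond on those grounds. The forecaster judged the ring at the saddle point to be neither very loose nor nearly closed, and it concluded that the transition state should be central.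

The calculation now takes over, and here the level is M06-2X/def2-TZVP//B3LYP-D3(BJ)/def2-SVP in the gas phase, energies are told in enthalpy and a barrier is measured from the separated molecules, save where something else is named. Between the two ends, the path runs in one stage. Overall, the step comes to a reaction energy of -32.2 kcal/mol between the separate, relaxed molecules of the two sides, in enthalpy at M06-2X/def2-TZVP//B3LYP-D3(BJ)/def2-SVP in the gas phase. At the saddle-point geometry the climb divides into two costs and one return, and the 24.3 kcal/mol of electronic energy to distort partner A, the 15.0 kcal/mol of electronic energy to distort partner B and the electronic interaction energy of -31.0 kcal/mol between them add up to the barrier of 8.3 kcal/mol in electronic energy above the separated molecules at B3LYP-D3(BJ)/def2-SVP in the gas phase. Placing the pair in a medium is the next test, and going from the gas phase to the SMD (solvation model based on density) continuum model of toluene at B3LYP-D3(BJ)/def2-SVP, in electronic energy, raises the barrier, counted from the separated molecules, by 1.7 kcal/mol. A second medium comes next, and going from the gas phase to the SMD (solvation model based on density) continuum model of acetonitrile at B3LYP-D3(BJ)/def2-SVP, in electronic energy, raises the barrier, counted from the separated molecules, by 2.5 kcal/mol. On the height of the barrier itself, one set of structures, the saddle point and the minima on both sides as optimised at B3LYP-D3(BJ)/def2-SVP, gives a barrier in enthalpy above the separated molecules in the gas phase of 9.3 kcal/mol at B3LYP-D3(BJ)/def2-SVP, 22.4 kcal/mol at B3LYP/6-31G(d), 13.5 kcal/mol at M06-2X/6-31G(d), 18.4 kcal/mol at ωB97M-V/def2-TZVP and 18.3 kcal/mol at M06-2X/def2-TZVP. The blind forecast of 26.0 kcal/mol for the barrier in enthalpy above the separated molecules at M06-2X/def2-TZVP//B3LYP-D3(BJ)/def2-SVP in the gas phase came out 7.7 kcal/mol too high.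

The geometry of the saddle point is the next question. For the new carbon-carbon bond, the product holds C4-C7 at 1.53 Å at the product end of the path, whereas the optimised saddle point holds C4-C7 at 2.06 Å at the transition state. The forecast of 2.05 Å for C4-C7 came out 0.01 Å too short, which counts as a hit. For the new carbon-oxygen bond, the product holds C3-O1 at 1.41 Å at the product end of the path, whereas the saddle point holds C3-O1 at 2.05 Å at the transition state. The forecast of 2.40 Å for C3-O1 came out 0.35 Å too long.

How far has the step come at this point? As the measure for that, bond orders are Wiberg bond orders in the IAO basis and charges are IAO charges, at B3LYP-D3(BJ)/def2-SVP. The two new bonds stand at C4-C7 with a bond order of 0.44 at the transition state and C3-O1 with a bond order of 0.34. Within partner A, the computed structure has C5-C6 with a bond order of 1.38, C4-C5 with a bond order of 1.42 and C6-C3 with a bond order of 1.49. The carbonyl bond of partner B stands at C7-O1 with a bond order of 1.47. Bond by bond, C4-C7 has made 45% of its change in bond order, and C3-O1 has made 34% of its change in bond order. For the pair, the two forming bonds have made 40% of their change in bond order on average, and the step shows a synchronicity of 0.87 at the transition state. The blind forecast that the transition state would be central does not hold: the transition state is early.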